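Student: What happens between this azide and this alkene, and how far does the barrier of the step depend on the kind of calculation?

Tutor: Start from the reaction as drawn: `N#CC[N:8]=[N+:4]=[N-:1].COC[CH:5]=[CH2:9]>>COC[C@@H:5]1[N:1]=[N:4][N:8](CC#N)[CH2:9]1`. The step drawn here, read from left to right, is a 1,3-dipolar cycloaddition of an azide to an alkene. Now look at what sits at each reacting atom. In the azide, the chain of three nitrogens runs N8, N4, N1. N8 carries a cyanomethyl group, a methylene bearing a cyano group, and a double bond joins N8 to N4. N4 has the formal positive charge. N1, the terminal atom, has the formal negative charge and bears nothing beyond N4. In the alkene, the double bond joins C5 and C9. C5 carries one hydrogen and a methoxymethyl group, so a methylene stands next to it, then an ether oxygen with its methyl. C9 is the open end of the alkene, a methylene with two hydrogens and no other group. The cyano group and the ether oxygen take part in no bond change. The two ends of the azide chain meet the two ends of the alkene: N8 pairs with C9, and N1 pairs with C5. Two bonds form, N8-C9 and N1-C5. N8-N4 drops to a single bond, and C9-C5 drops to a single bond. At the saddle point, the reacting atoms N1, N4, N8, C9 and C5 form a ring of five atoms. The product holds a new ring of five atoms with no formal charges: N8 bears the cyanomethyl group, C9 is a ring methylene, C5 is a stereocentre bearing the methoxymethyl group and one hydrogen, and a double bond joins N1 and N4.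

On geometries from B3LYP-D3(BJ)/def2-SVP throughout: electronic energies in the gas phase, with barriers from the separated molecules. 11.6 kcal/mol at B3LYP-D3(BJ)/def2-SVP, 15.0 kcal/mol at B3LYP-D3(BJ)/def2-TZVP: this step's barrier moves by +3.4 kcal/mol between the two. For that change the class's median is +4.2 kcal/mol over 443 steps computed alike; eight of ten lie between +3.4 kcal/mol and +5.3 kcal/mol; this step lies at the lower edge of that span. Add the class's median to a barrier at B3LYP-D3(BJ)/def2-SVP: in eight of ten or more of these steps the sum lay within 1.1 kcal/mol of the barrier at B3LYP-D3(BJ)/def2-TZVP; on a next step of the class allow for as much. Tried on this step: 15.8 kcal/mol expected, 15.0 kcal/mol found at B3LYP-D3(BJ)/def2-TZVP: off by 0.8 kcal/mol, inside the allowance.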